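As drawn, `C/[CH:6]=[CH:8]/O.C[NH:7][CH:9]=O>>C[C@H:6]([C@@H:8](O)[CH:9]=O)[NH:7]C` puts a methyl group on C6 and a hydroxyl group on C8, the two carbons of the double bond of an enol, the enol of propanal; each of the two also bears one hydrogen. In the second molecule, a formamide, N7 carries a methyl group and a hydrogen, and C9 carries the carbonyl oxygen and a hydrogen. In this step, as in every member of its class, a carbon-carbon bond forms, a carbon-nitrogen bond forms, a carbon-nitrogen bond breaks and a carbon-carbon double bond becomes a single bond; the members are steps that start from two molecules, all from a public data set and recomputed here. For the class it counts which bonds change and which of them share an atom, nothing else in the molecules; no member has more than 10 non-hydrogen atoms.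

Which bonds change, and between which atoms? The amide bond N7-C9 breaks. C9-C8 forms, N7-C6 forms, and C8-C6 drops to a single bond.

How are the reacting atoms joined at the saddle point? C6, C8, C9 and N7 form a ring of four atoms there, linked round in that sequence.

What is new in the product? C6 now bears a methylamino group, and N7 is the nitrogen of a secondary amine. C8 now bears an aldehyde group, made up of C9 and its carbonyl oxygen. A chain of four carbons has appeared, three from the enol and C9 from the formamide, and C6 and C8 are both stereocentres, each drawn with a defined configuration.

Both barriers are electronic energies in the gas phase, counted from the separated molecules, on geometries from B3LYP-D3(BJ)/def2-SVP.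

The barrier of this step: 48.3 kcal/mol at B3LYP-D3(BJ)/def2-SVP; 51.3 kcal/mol at ωB97M-V/def2-TZVP; the move, +3.0 kcal/mol. Among the 217 steps of its class computed alike the median move is +3.7 kcal/mol; between +2.1 kcal/mol and +5.5 kcal/mol lie eight of ten: this step lies inside that span. The barrier at B3LYP-D3(BJ)/def2-SVP with the class's median added came within 1.8 kcal/mol of the barrier at ωB97M-V/def2-TZVP in eight of ten or more of these steps: allow for as much on a next step of the class. Left as it stands, this step's 48.3 kcal/mol at B3LYP-D3(BJ)/def2-SVP lies 3.0 kcal/mol from its barrier at ωB97M-V/def2-TZVP; adding the median gives 52.0 kcal/mol and leaves 0.7 kcal/mol: within the allowance. This step belongs to the 217 steps counted.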